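The isopropyl member is `CC(C)[C:3](=[CH2:5])[CH2:8][Se@@:1](C)=[O:6]>>CC(C)[C:3]([CH2:5][O:6][Se:1]C)=[CH2:8]`, and the tert-butoxy member is `CC(C)(C)O[C:3](=[CH2:5])[CH2:8][Se@@:1](C)=[O:6]>>CC(C)(C)O[C:3]([CH2:5][O:6][Se:1]C)=[CH2:8]`.

One class holds both reactions shown: taken from left to right as drawn, either one is a [2,3]-sigmatropic rearrangement of an allylic sulfoxide or selenoxide (the Mislow-Evans type).

Both reactions share one frame on the left-hand side: a central carbon C3 is joined by a double bond to the terminal methylene carbon C5 and by a single bond to the methylene carbon C8, and C8 is bonded to the selenium atom Se1, which bears a methyl group and a doubly bonded oxygen O6. Each right-hand side is an isomer of its left-hand side, with an open chain running from C5 through O6 and Se1 to the methyl group. The new bond is C5-O6, and C8-Se1 is lost. C3-C8 rises to a double bond, which makes C8 the terminal methylene carbon; C5-C3 drops to a single bond, and Se1-O6 drops to a single bond. The one group that is changed stands on C3, on both sides of each reaction: the isopropyl member carries an isopropyl group there, bonded through its central carbon, and the tert-butoxy member carries a tert-butoxy group, bonded through its oxygen. C3 is the neighbour of C5 and C8, and the group is separated from Se1 by C3 and C8 on the left-hand side and from O6 by C3 and C5 on the right-hand side.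

A reaction energy is, for both members, the difference between the reactant and the product, each at its lowest located minimum, left-hand side subtracted from right-hand side; only the kind of energy changes; level and medium stay B3LYP-D3(BJ)/def2-SVP and the gas phase; neither kind of energy has structures of its own: structures and harmonic frequencies are those of B3LYP-D3(BJ)/def2-SVP; which member has the lower, that is the more negative, reaction energy is said only for differences above 1.0 kcal/mol; in the free energies the temperature is 298.15 K and each molecule is an ideal gas at 1 atm. The isopropyl member's reaction energy in electronic energy amounts to -18.4 kcal/mol, the tert-butoxy member's to -16.8 kcal/mol; the difference comes to 1.6 kcal/mol, and the lower value belongs to the isopropyl member. In free energy the reaction energy of the isopropyl member is -18.9 kcal/mol and that of the tert-butoxy member -16.3 kcal/mol: a difference of 2.6 kcal/mol, and the isopropyl member lies lower. The difference, the tert-butoxy member's reaction energy less the isopropyl member's, is itself a reaction energy: that of a formal exchange, the tert-butoxy member's reaction run forwards and the isopropyl member's run backwards. The isopropyl member's reaction energy shifts by -0.5 kcal/mol between electronic energy and free energy; the tert-butoxy member's shifts by +0.5 kcal/mol; the difference reads +1.6 kcal/mol in electronic energy and +2.6 kcal/mol in free energy and so changes by 1.0 kcal/mol. Within the class (66 counted pairs from 59 reactions), by size, reaction energies shift by 0.5 kcal/mol in the median and differences change by 0.5 kcal/mol; eight in ten differences change by no more than 0.9 kcal/mol; a lower member is named in electronic energy in 39 pairs; in free energy that member stays lower in 33, gives way in none, and the call is too close in 6; this pair was itself counted for the class. If a further pair from the class is to be judged, carry the difference in electronic energy over unchanged; eight times out of ten the difference in free energy lies within 0.9 kcal/mol of that; in 33 of the 39 ranked pairs the lower member stays the same; for a single reaction energy the median shift, 0.5 kcal/mol, is not above the 0.5 kcal/mol by which a difference changes; the accuracy of the harmonic treatment is not what these counts test. For this pair the rule is off by 1.0 kcal/mol, a miss outside the 0.9 kcal/mol that covers eight pairs in ten; and the isopropyl member keeps the lower reaction energy from electronic energy to free energy.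

How often such an estimate holds was counted on some computed cases of the class; for further cases it may hold less often.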